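`C[S@:4](=[O:2])[CH2:5]/[CH:6]=[CH:9]/c1cc(F)cc(F)c1`

The ring in which the bonds change has five atoms at the transition state, S4, O2, C9, C6 and C5, and it belongs to this reaction: `C[S@:4](=[O:2])[CH2:5]/[CH:6]=[CH:9]/c1cc(F)cc(F)c1>>C[S:4][O:2][C@H:9](c1cc(F)cc(F)c1)[CH:6]=[CH2:5]`. The reactant is an allyl methyl sulfoxide. Its sulfur S4 is a stereocentre as drawn and carries a methyl group, the oxygen O2 and the methylene carbon C5. C5 is joined to C6, and a double bond, drawn trans, links C6 to C9. C6 bears one hydrogen; C9 bears one hydrogen and a phenyl ring with two fluorine atoms, both meta to C9. Across the ring, the oxygen O2 stays on sulfur and bonds to the far end of the allyl chain: C9-O2 forms and C5-S4 breaks in the same step. Within the chain, C9-C6 drops to a single bond and C6-C5 rises to a double bond, while S4-O2 drops to a single bond. The product is a sulfenate ester, in which C9 is a stereocentre bearing O2, the aryl ring, a hydrogen and a new vinyl group ending in C5, and S4 is bonded to O2 and its methyl carbon.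

For this reaction's class there is a card (the numbers of one class's reactions, counted together), made from 32 reactions that we computed ourselves; as drawn, each is a [2,3]-sigmatropic rearrangement of an allylic sulfoxide or selenoxide (the Mislow-Evans type); these reactions all start from an allyl methyl sulfoxide with a group on the middle carbon or an (E) group on the far end carbon of the allyl part, or a sulfoxide with an unsubstituted allyl group and a carbon group other than methyl on sulfur; they have 11 to 15 non-hydrogen atoms in all. A barrier counts from the minimum at the reactant end of the path; all energies are electronic, at ωB97M-V/def2-TZVP//B3LYP-D3(BJ)/def2-SVP in the gas phase. On the card the middle eight tenths of the barriers run from 23.0 kcal/mol to 26.3 kcal/mol, around a median of 24.4 kcal/mol. How far the median of the others carries as an estimate, the members show: left out in turn and given it, they are missed by 1.3 kcal/mol on the mean; for 81% of them it lies within two kcal/mol. Made without this reaction, the estimate is 24.3 kcal/mol. The barrier that the calculation finds for this reaction is 25.3 kcal/mol. That lies inside the span of the card's middle eight tenths. The estimate missed by 1.0 kcal/mol, too low; that is smaller than the card's mean error of 1.3 kcal/mol. At the saddle point, eight of ten of the card's reactions show C9-O2 at 2.03 Å to 2.13 Å; estimate 2.06 Å, calculation 2.04 Å; eight of ten of the card's reactions show C5-S4 at 2.44 Å to 2.61 Å; estimate 2.48 Å, calculation 2.61 Å.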